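`[CH:2]#[N+:1][O-:6].FC(F)(F)/[N:3]=[CH:8]/c1ccccc1>>FC(F)(F)[N:3]1[CH:2]=[N:1][O:6][C@H:8]1c1ccccc1`

`Br[C:2]#[N+:1][O-:6].FC(F)(F)/[N:3]=[CH:8]/c1ccccc1>>FC(F)(F)[N:3]1[C:2](Br)=[N:1][O:6][C@H:8]1c1ccccc1`

One class holds both reactions shown: taken from left to right as drawn, either one is a 1,3-dipolar cycloaddition of a nitrile oxide to an imine.

The hydrogen member and the bromo member share one imine on the left-hand side: N3 is double-bonded to C8, N3 carries a trifluoromethyl group, and C8 carries a phenyl ring and a hydrogen atom. Its partner in each member is a nitrile oxide, a chain of C2, N1 and O6 with a triple bond between C2 and N1, a single bond between N1 and O6, a formal positive charge on N1 and a formal negative charge on O6. The right-hand side of each member is one neutral molecule with a ring of five atoms, running from N3 through C2, N1, O6 and C8 back to N3. In both members, the right-hand side has two bonds that the left-hand side lacks: C2-N3 and O6-C8. No pair of atoms bonded on the left-hand side is parted on the right-hand side: C2-N1 drops to a double bond, N3-C8 drops to a single bond, and the formal charges on N1 and O6 are gone.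

The one group that is changed stands on C2: a hydrogen atom in the hydrogen member, a bromine atom in the bromo member. On the left-hand side it sits on the carbon end of the nitrile oxide, and on the right-hand side on the ring carbon between N1 and N3. On both sides, then, it stands directly on an atom whose bonds change. Neither O6 nor C8 is bonded to C2, and the group stands further off from both.

A difference of 1.0 kcal/mol or less is too close to call; above that, the lower reaction energy is the more negative or less positive one; a reaction energy is, for both members, the difference between the separate, relaxed molecules of the two sides, left-hand side subtracted from right-hand side; structures are not part of the comparison: reactants and products are those optimised at B3LYP-D3(BJ)/def2-SVP for both levels; what is compared throughout is the electronic reaction energy in the gas phase.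

At B3LYP-D3(BJ)/def2-SVP, -33.3 kcal/mol is computed as the reaction energy of the hydrogen member, -35.9 kcal/mol as that of the bromo member: a difference of 2.6 kcal/mol, and the bromo member lies lower.

The hydrogen member's reaction energy at ωB97M-V/def2-TZVP amounts to -39.0 kcal/mol, the bromo member's to -42.7 kcal/mol; the difference comes to 3.7 kcal/mol, and the lower value belongs to the bromo member.

Run the bromo member's reaction forwards and the hydrogen member's backwards, on paper: the energy of that exchange is the bromo member's reaction energy less the hydrogen member's.

On going from B3LYP-D3(BJ)/def2-SVP to ωB97M-V/def2-TZVP the reaction energy of the hydrogen member shifts by -5.7 kcal/mol, the one of the bromo member by -6.8 kcal/mol; with its sign, the difference is -2.6 kcal/mol before and -3.7 kcal/mol after the change, 1.1 kcal/mol apart.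

The count for this class covers 81 pairs built from 67 reactions: by size, reaction energies shift by 4.7 kcal/mol in the median and differences change by 0.7 kcal/mol; eight in ten differences change by no more than 1.3 kcal/mol; ranking is possible at B3LYP-D3(BJ)/def2-SVP for 67 pairs: at ωB97M-V/def2-TZVP the ranking comes out the same in 59, opposite in none, too close to call in 8; the pairs counted for the class include this pair.

Looking ahead to the next pair of this class, take the difference as it stands at B3LYP-D3(BJ)/def2-SVP and use that value at ωB97M-V/def2-TZVP: eight pairs out of ten stay within 1.3 kcal/mol; the ranking is kept in 59 of 67 ranked pairs; a difference changes by 0.7 kcal/mol in the median, a reaction energy on its own shifts by 4.7 kcal/mol: at least twice as much; what is measured is the change of level, not the error of either level.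

Held against that rule, this pair's difference changes by 1.1 kcal/mol, within the rule's 1.3 kcal/mol; the ranking is the same both times: the bromo member lies lower at B3LYP-D3(BJ)/def2-SVP and at ωB97M-V/def2-TZVP.

How often such an estimate holds was counted on some computed cases of the class; for further cases it may hold less often.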